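`C[C:7]1(C)[CH:8]=[CH:9][C:1](c2ccoc2)=[CH:6][S:2]1`

Two methyl groups sit on C7, the saturated ring carbon bonded to S2. A furan ring sits on C1, joined through one of its carbons. C6 lies between C1 and S2 and carries one hydrogen, and C8 and C9 carry one hydrogen each. The ring holds six atoms: S2, C7, C8, C9, C1 and C6.

Drawn with its labels, the step runs `C[C:7]1(C)[CH:8]=[CH:9][C:1](c2ccoc2)=[CH:6][S:2]1>>C[C:7](C)=[CH:8]/[CH:9]=[C:1](/c1ccoc1)[CH:6]=[S:2]`.

As drawn, from left to right, this step is a six-electron ring opening of a 2H-thiopyran, in which the bond from sulfur to the saturated ring carbon breaks, to an open-chain thiocarbonyl compound with a cis middle double bond.

S2-C7 breaks. In the same step C7-C8, C9-C1 and S2-C6 each rise to a double bond, while C8-C9 and C1-C6 each drop to a single bond. On the right, S2 stands doubly bonded to C6 at one end of an open chain, C7 holds its two methyl groups at the other end, and the furan ring is still on C1.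

The forecaster pictured one concerted passage through a single transition state. The forecaster reasoned that the two methyl groups on C7 and the weak S2-C7 bond should help the opening. It reasoned that the furan ring on C1 would stay conjugated and mildly help the transition state. It argued that the thiocarbonyl end would carry a weak pi bond, and that the open form would not be strongly favoured. That balance should push the transition state toward the middle of the path. The forecaster inferred one figure for the barrier from these opposing effects.

Here the level is B3LYP-D3(BJ)/def2-SVP in the gas phase, energies are told in electronic energy and a barrier is measured from the minimum at the reactant end of the path, save where something else is named. Bond orders are Wiberg bond orders in the IAO basis and charges are IAO charges.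

The bond to watch along the path is S2-C7. At 25% of the stretch of the path in which the bonds change, the electronic energy at B3LYP-D3(BJ)/def2-SVP in the gas phase is 14.2 kcal/mol above the minimum at the reactant end of the path, with S2-C7 at 2.21 Å (bond order 0.77).

Where does the transition state lie? 71% of the stretch of the path in which the bonds change lies before the transition state.

Back at S2-C7, at 75% of the stretch of the path in which the bonds change, the electronic energy at B3LYP-D3(BJ)/def2-SVP in the gas phase is 23.5 kcal/mol above the minimum at the reactant end of the path, with S2-C7 at 2.69 Å (bond order 0.23). The path goes on beyond the point at 75% of that stretch: the energy there is still 4.8 kcal/mol above the minimum at the product end of the path. The calculation finds an 18.7 kcal/mol reaction energy at B3LYP-D3(BJ)/def2-SVP in the gas phase, in electronic energy, between the minima at the two ends of the path.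

How high is the barrier? The climb comes out as a barrier of 31.9 kcal/mol at ωB97M-V/def2-TZVP//B3LYP-D3(BJ)/def2-SVP in the gas phase, in electronic energy, above the minimum at the reactant end of the path. Beside it stands a barrier of 23.5 kcal/mol at B3LYP-D3(BJ)/def2-SVP in the gas phase, in electronic energy, above the minimum at the reactant end of the path. The blind forecast of 26.0 kcal/mol for the barrier in electronic energy above the minimum at the reactant end of the path at B3LYP-D3(BJ)/def2-SVP in the gas phase turned out 2.5 kcal/mol too high.

And the place of the transition state on the path? The blind forecast that the transition state would be central does not hold: early or late is judged here by the bond order: the breaking bond has come 75% of its way at the transition state (early under 40%, late over 60%), which makes it late; the place on the way, in per cent of the stretch, is a second measure.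

The blind forecast that the path would run in one stage holds: the path has a single stage.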